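In `O=[C:9]=[CH:3]F`, C3 carries a fluorine atom and a hydrogen atom and is double-bonded to C9, the central carbon of this ketene, which also holds an oxygen atom by a double bond. In `CC(Cl)=[C:7]=[O:1]`, C7 is the central carbon: O1 sits on it by a double bond, and its other double bond runs to a carbon that bears a chlorine atom and a methyl group. The product is `C/C(Cl)=[C:7]1/[C@H:3](F)[C:9](=O)[O:1]1`. There C3, C9, O1 and C7 make up a four-membered ring; C3 keeps its fluorine and hydrogen, C9 keeps its outer oxygen as a carbonyl group, and C7 stays double-bonded to the carbon with the chlorine and the methyl group. Reading the two sides against each other, C3-C7 forms and C9-O1 forms. C3-C9 drops to a single bond, and C7-O1 drops to a single bond. As drawn, from left to right, this step is a [2+2] cycloaddition of two ketenes to a 4-alkylidene beta-lactone (the diketene type).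

The saddle point of this step and the minima on both sides were optimised at B3LYP-D3(BJ)/def2-SVP in gas phase. Every other level here is a single point on those geometries. How high does the barrier of this step come out, and how far does the number differ from one level to another? What does the dispersion term do to it? The level is B3LYP-D3(BJ)/def2-SVP in the gas phase and the energies are given in electronic energy, unless something else is named; a barrier is counted from the separated molecules.

Start with the dispersion term: at B3LYP-D3(BJ)/def2-SVP, in electronic energy, the D3(BJ) dispersion term lowers the barrier, counted from the separated molecules, by 4.8 kcal/mol. A change of functional and basis set at once comes next: set against B3LYP-D3(BJ)/def2-SVP, M06-2X/def2-TZVP//B3LYP-D3(BJ)/def2-SVP raises the barrier, counted from the separated molecules, by 2.5 kcal/mol, both in electronic energy in the gas phase.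

Now the barriers themselves, in the same order. The calculation places the saddle point of this step at a barrier of 9.4 kcal/mol in electronic energy above the separated molecules at B3LYP-D3(BJ)/def2-SVP in the gas phase. With the dispersion term left out, the result is a barrier of 14.3 kcal/mol in electronic energy above the separated molecules at B3LYP/def2-SVP//B3LYP-D3(BJ)/def2-SVP in the gas phase. The remaining single point gives a barrier of 11.9 kcal/mol in electronic energy above the separated molecules at M06-2X/def2-TZVP//B3LYP-D3(BJ)/def2-SVP in the gas phase.

Now the reaction energies, in the same sequence. Between the two sides of the step stands a -45.9 kcal/mol reaction energy in electronic energy between the separate, relaxed molecules of the two sides at B3LYP-D3(BJ)/def2-SVP in the gas phase. With the dispersion term left out, the figure is a -42.3 kcal/mol reaction energy in electronic energy between the separate, relaxed molecules of the two sides at B3LYP/def2-SVP//B3LYP-D3(BJ)/def2-SVP in the gas phase. The remaining single point gives a -45.5 kcal/mol reaction energy in electronic energy between the separate, relaxed molecules of the two sides at M06-2X/def2-TZVP//B3LYP-D3(BJ)/def2-SVP in the gas phase.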